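Here is your step as drawn: `C(=O)(O)CCNC([C@@H](C(C)([C@@]([NH2+:3]CCC)(OCC(F)(F)F)[O-:1])C)O)=O.c1cc[nH:8][c:7](=[O:6])c1>>O[C@H](C(C)([C@@]([OH:1])([NH:3]CCC)OCC(F)(F)F)C)C(NCCC(=O)O)=O.[n:8]1[c:7](cccc1)[OH:6]`. Begin with the neighbours of the reacting atoms. What does N3 carry? A formal positive charge, a propyl group, H3 and a tetrahedral carbon. That tetrahedral carbon carries O1, which has a formal negative charge, along with a trifluoroethoxy group and a carbon with two methyl groups. This last carbon also carries the chain with the amide and the carboxylic acid. Now look at the partner. The pyridone is a ring of six atoms. In it, N8 carries H8, and the neighbouring C7 carries O6.

What happens here is a proton relay through 2-pyridone that turns a zwitterionic tetrahedral adduct into the neutral one.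

What has to change? Two bonds form, O1-H8 and H3-O6, and two bonds break, N3-H3 and N8-H8. O6-C7 turns into a single bond. In the products, the former H3 sits on O6 and the former H8 sits on O1, and neither N3 nor O1 has a formal charge.

That leaves you two questions. Which of the two new bonds is shorter at the transition state? Which of the two breaking bonds is longer there? For comparison, the reactant has an N3-H3 separation of 1.04 Å at the path's start beside N8-H8 of length 1.06 Å at the start of the path. The product has O1-H8 measuring 0.99 Å at the path's product end beside H3-O6 measuring 1.00 Å at the path's end.

Now for the saddle point itself. O1-H8 in the transition state, 1.14 Å, is shorter than H3-O6, 1.53 Å. N8-H8 in the transition state, 1.37 Å, is longer than N3-H3, 1.09 Å.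

A word on the next numbers: the bond orders are of Wiberg's kind, by GFN2-xTB. How far has each bond changed? Around H8, the optimised structure shows an O1-H8 bond order of 0.52 at the transition state and an N8-H8 bond order of 0.34. Around H3, you find an H3-O6 bond order of 0.17 and an N3-H3 bond order of 0.71. And the carbon-oxygen bond of the pyridone? It shows an O6-C7 bond order of 1.39.

So how large is the barrier? Take this convention for the energies: barriers count from the reactant-side minimum, as gas-phase electronic energy, except where stated; at the reactant end the molecules form a single complex. OrbMol v2 (a neural network potential) produced both geometries and energies. For this step, the calculation arrives at a barrier that comes to 3.9 kcal/mol. And where do the products lie? You get a reaction energy of -1.8 kcal/mol from one end of the path to the other, with the products still together as one complex. The barrier comes from one initial conformer. The potential aims to copy ωB97M-V in def2-TZVPD. The energy of the saddle point was lowered by three tenths of a kcal/mol, to agree with DFT on related steps.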